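A: Read the groups off the left side of this step: `O=[C:2]1[CH:7]=[C:8](C(F)(F)F)[C@H:3]1c1ccco1>>O=[C:2]=[CH:7]/[C:8](C(F)(F)F)=[CH:3]\c1ccco1`. The carbonyl oxygen sits on C2, a hydrogen on C7 and the trifluoromethyl group on C8, and C3 carries a hydrogen and a furan ring, joined through the furan carbon next to its oxygen.

B: And the ring that holds them?

A: The reactant `O=[C:2]1[CH:7]=[C:8](C(F)(F)F)[C@H:3]1c1ccco1` is a four-membered ring ketone with one carbon-carbon double bond in the ring. Going round it, C2 is bonded to C7, C7 to C8, C8 to C3, and C3 back to C2. The double bond is C7-C8.

B: Which of those bonds breaks?

A: C2-C3, the link between the carbonyl carbon and the carbon with the furan ring. The right side of the arrow has an open chain, and no new bond forms between atoms that were apart.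

B: What happens to the other ring bonds?

A: They stay, with their orders changed. C2-C7 rises to a double bond, C8-C3 rises to a double bond, and C7-C8 drops to a single bond.

B: What does the product look like as drawn?

A: `O=[C:2]=[CH:7]/[C:8](=[CH:3]\c1ccco1)C(F)(F)F` is a ketene: C2 has double bonds to oxygen and to C7, and the chain runs on through C8 to C3, where the furan ring stays.

B: Where do the other groups end up?

A: The trifluoromethyl group remains on C8 and the hydrogen on C7. Across C8-C3 the drawing puts the furan ring on the side of C7 and the trifluoromethyl group on the other side.

B: Is anything lost besides the ring?

A: C3 is a stereocentre on the left and a doubly bonded carbon on the right, with the stereocentre gone. Nothing enters or leaves: both sides hold the same atoms.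

B: How high is the barrier to this opening, and how far does it differ from one setting to the next?

A: Energies are electronic, at B3LYP-D3(BJ)/def2-SVP; the barrier is counted from the minimum at the reactant end of the path; each number in a solvent rests on single points at the gas-phase geometries and is set against the gas phase; 0.5 kcal/mol or less counts as about the same. The calculation finds a barrier of 24.6 kcal/mol in the gas phase.

B: The conductor-like model raises the barrier by 1.4 kcal/mol in acetonitrile and raises it by 0.8 kcal/mol in toluene.

A: SMD raises the barrier by 1.8 kcal/mol in acetonitrile and raises it by 1.2 kcal/mol in toluene.

B: For each solvent the two continuum models, the conductor-like one and SMD, give barriers within 0.5 kcal/mol of each other.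

A: The charges are IAO charges. The labelled atoms are the carbonyl carbon C2 and the ring carbons C7, C8 and C3 as drawn; at them C2-C3 breaks, C2-C7 rises to a double bond, C8-C3 rises to a double bond and C7-C8 drops to a single bond. Signs aside, the labelled atoms bear 0.17 e more charge at the transition state than at the reactant end of the path. Of every 100 of the 2,962 steps computed alike whose labelled atoms bear over 0.10 e more charge, signs aside, at the transition state, acetonitrile in the conductor-like model lowers the barrier in 71, leaves it about the same in 20 and raises it in 9: this step is one of the 9 with the higher barrier; in SMD acetonitrile raises this step's barrier.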